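How high is the climb that joins these two molecules into one fused ring system? Let us put the step on the board: `C1C[N+:9]([O-:8])=[CH:7]C1.C/[N:1]=[CH:3]/CC(F)(F)F>>C[N:1]1[O:8][N:9]2CCC[C@H:7]2[C@@H:3]1CC(F)(F)F`. As drawn, from left to right, this step is a 1,3-dipolar cycloaddition of a nitrone to an imine. This way round is one of two ways in which these two partners could add; calculation alone does not settle which way such partners take in an experiment.

Partner A is `[O-:8][N+:9]1=[CH:7]CCC1`, which bears C7, O8 and N9, and partner B is `C/[N:1]=[CH:3]/CC(F)(F)F`, which bears N1 and C3. In partner A, the ring has five atoms, N9 carries the formal positive charge and O8 the formal negative one, and N9 is double-bonded to C7, which bears one hydrogen. In partner B, N1 carries a methyl group and is double-bonded to C3, and C3 carries a methylene group that leads on to the trifluoromethyl group. Comparing the two sides of the arrow, we see two bonds form, C7-C3 and O8-N1. C7-N9 drops to a single bond, and so does C3-N1. The product has a new five-membered ring made of N1, O8, N9, C7 and C3, and that ring shares C7-N9 with the old one.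

How long are the new bonds at the saddle point? At the transition state the reacting atoms form a ring of five atoms, and the arrangement is endo. There we find 1.87 Å for C7-C3 and 2.16 Å for O8-N1 at the transition state. At the other end of the path stand a C7-C3 distance of 1.57 Å at the product end of the path and an O8-N1 distance of 1.45 Å.

The bond orders are of Wiberg's kind, in the IAO basis and the charges are IAO charges, at B3LYP-D3(BJ)/def2-SVP. How far has each new bond come? C7-C3 stands at 61% of its change in bond order at the transition state, and O8-N1 stands at 38% of its change in bond order. Which of the two is further on? At the transition state, C7-C3 is further along than O8-N1. On average the two forming bonds stand at 49% of their change in bond order at the transition state, and the transition state is central. For the two drawn double bonds the calculation has a C7-N9 bond order of 1.20 at the transition state and a C3-N1 bond order of 1.39. Does the path stop anywhere on the way? Along the path the bonds change in one stage, with a synchronicity of 0.77 at the transition state.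

Does charge pass between the partners? Partner A has given up 0.12 e of charge at the transition state, and partner B has taken up 0.12 e of charge at the transition state. On O8 the calculation shows a charge of -0.51 e on O8 at the reactant end of the path and a charge of -0.35 e on O8 at the transition state.

Now we come to the climb itself. Energies are given in free energy (low modes after Grimme, 1 M) at ωB97M-V/def2-TZVP//B3LYP-D3(BJ)/def2-SVP in the gas phase and a barrier is counted from the separated molecules, unless something else is named. For this step we have a barrier that comes to 39.8 kcal/mol in free energy (low modes after Grimme, 1 M) above the separated molecules at ωB97M-V/def2-TZVP//B3LYP-D3(BJ)/def2-SVP in the gas phase. What does it cost to bend each partner into shape, and what comes back from their contact? The 19.8 kcal/mol of electronic energy to distort partner A, the 19.8 kcal/mol of electronic energy to distort partner B and the electronic interaction energy of -20.1 kcal/mol between them add up to the barrier of 19.5 kcal/mol in electronic energy above the separated molecules at B3LYP-D3(BJ)/def2-SVP in the gas phase. And where does the step end? It closes with a reaction energy of 18.0 kcal/mol in free energy (low modes after Grimme, 1 M) between the separate, relaxed molecules of the two sides at ωB97M-V/def2-TZVP//B3LYP-D3(BJ)/def2-SVP in the gas phase.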